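The bonds to settle on the board join the diene `Br[C:4]([CH:3]=[CH2:7])=[CH2:8]` and the imine `C/[N:2]=[CH:1]/c1ccccc1Cl`: C1 and N2 of the imine have to bond to the methylene ends, C7 and C8. We can pair those atoms in two ways. In one pairing C8-C1 forms and C7-N2 forms, and we draw it as `Br[C:4]([CH:3]=[CH2:7])=[CH2:8].C/[N:2]=[CH:1]/c1ccccc1Cl>>C[N:2]1[CH2:7][CH:3]=[C:4](Br)[CH2:8][C@H:1]1c1ccccc1Cl`. In the other C7-C1 forms and C8-N2 forms, drawn as `Br[C:4]([CH:3]=[CH2:7])=[CH2:8].C/[N:2]=[CH:1]/c1ccccc1Cl>>C[N:2]1[CH2:8][C:4](Br)=[CH:3][CH2:7][C@H:1]1c1ccccc1Cl`.

Nothing has to break outright. In both pairings C1-N2 drops to a single bond, C8-C4 and C3-C7 each drop to a single bond, and C3-C4 rises to a double bond, with the bromine staying on C4. Either way the product holds a six-membered ring made of N2, C1, C7, C8, C3 and C4. The methyl group stays on N2 and the chlorophenyl group stays on C1.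

Each pairing then goes by two names. The pairing with C8-C1 is the meta one, and it has an exo path and an endo path. The pairing with C7-C1 is the para one, and it also has an exo path and an endo path. In all four, the reacting atoms form a ring of six atoms at the transition state.

That leaves us with four paths from the same two molecules, and several open questions. How far has each new bond come at each transition state? How high is each barrier? Does the pairing show in that barrier, or the name exo or endo, or both?

We fix our yardsticks now: bond orders are Wiberg bond orders in the IAO basis and charges are IAO charges, at B3LYP-D3(BJ)/def2-SVP. Let us walk the meta pairing. On the exo path, C8-C1 has made 18% of its change in bond order at the transition state of the exo meta path, and C7-N2 has made 54% of its change in bond order. Its endo partner is next: C8-C1 has made 21% of its change in bond order at the transition state of the endo meta path, and C7-N2 has made 55% of its change in bond order. Now we turn to the para pairing, with its exo path: C7-C1 has made 17% of its change in bond order at the transition state of the exo para path, and C8-N2 has made 54% of its change in bond order. Its endo partner remains: C7-C1 has made 24% of its change in bond order at the transition state of the endo para path, and C8-N2 has made 54% of its change in bond order.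

Now the heights. The level is ωB97M-V/def2-TZVP//B3LYP-D3(BJ)/def2-SVP in the gas phase, the energies are given in electronic energy and a barrier is counted from the separated molecules, unless something else is named. Putting all four paths on the board, in rising order of the barrier in electronic energy above the separated molecules at ωB97M-V/def2-TZVP//B3LYP-D3(BJ)/def2-SVP in the gas phase: the exo meta path, 19.7 kcal/mol, and the exo para path, 20.4 kcal/mol, and the endo meta path, 20.7 kcal/mol, about the same; the endo para path, 23.5 kcal/mol. We look at the two exo paths side by side: the barrier in electronic energy above the separated molecules at ωB97M-V/def2-TZVP//B3LYP-D3(BJ)/def2-SVP in the gas phase of the exo para path and that of the exo meta path lie 0.7 kcal/mol apart, which counts as about the same. On that pair, the exo meta path and the exo para path lie too close to name a winner. Turning to the endo para path, the barrier in electronic energy above the separated molecules at ωB97M-V/def2-TZVP//B3LYP-D3(BJ)/def2-SVP in the gas phase of the endo para path lies 3.8 kcal/mol above that of the exo meta path.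

And the two sides of each reaction arrow? Comparing them, in rising order of the reaction energy in electronic energy between the separate, relaxed molecules of the two sides at ωB97M-V/def2-TZVP//B3LYP-D3(BJ)/def2-SVP in the gas phase: the endo meta path, -34.1 kcal/mol, and the exo meta path, -34.1 kcal/mol, and the endo para path, -33.8 kcal/mol, and the exo para path, -33.8 kcal/mol, about the same.

Back to the transition states, one question at a time. Where on the path do they stand? The calculation settles it: the transition state is early in all four paths. Which new bond has come further in each? C7-N2 is further along than C8-C1 at the transition state of the exo meta path, and at the transition state of the exo para path, C8-N2 is further along than C7-C1. For the endo names, at the transition state of the endo meta path, C8-C1 is less advanced than C7-N2, and C8-N2 is further along than C7-C1 at the transition state of the endo para path.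

What about the charge on the nitrogen? Taking N2 across the four paths, in rising order of the charge on N2 at the transition state: the endo meta path, -0.21 e, and the endo para path, -0.21 e, about the same; the exo meta path, -0.18 e, and the exo para path, -0.18 e, about the same. The carbons go up beside it. For the exo meta path we write C8 with a charge of -0.34 e at the transition state of the exo meta path, C7 with a charge of -0.16 e and C1 with a charge of -0.02 e. For the exo para path we write C7 with a charge of -0.32 e at the transition state of the exo para path, C8 with a charge of -0.17 e and C1 with a charge of -0.02 e. For the endo meta path we have C8 with a charge of -0.34 e at the transition state of the endo meta path, C7 with a charge of -0.17 e and C1 with a charge of 0.00 e. For the endo para path we have C7 with a charge of -0.32 e at the transition state of the endo para path, C8 with a charge of -0.18 e and C1 with a charge of 0.00 e.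

We also note the barriers at the level of the geometries, with a barrier on the exo meta path of 12.6 kcal/mol in electronic energy above the separated molecules at B3LYP-D3(BJ)/def2-SVP in the gas phase and a barrier on the exo para path of 12.7 kcal/mol in electronic energy above the separated molecules at B3LYP-D3(BJ)/def2-SVP in the gas phase. Beside these stand a barrier on the endo meta path of 13.7 kcal/mol in electronic energy above the separated molecules at B3LYP-D3(BJ)/def2-SVP in the gas phase and a barrier on the endo para path of 16.3 kcal/mol in electronic energy above the separated molecules at B3LYP-D3(BJ)/def2-SVP in the gas phase.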